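Which bonds does the step `Cl[C:8]#[N+:4][O-:9].CC[C:1](C)=[S:6]>>CC[C@@:1]1(C)[O:9][N:4]=[C:8](Cl)[S:6]1` make and break, and what does the calculation give for it and for its class?

As drawn, from left to right, this step is a 1,3-dipolar cycloaddition of a nitrile oxide to a thiocarbonyl group.

C8-S6 and O9-C1 are the two bonds to be made. No pair of bonded atoms comes apart on the way to the product: S6-C1 drops to a single bond and C8-N4 drops to a double bond. The left-hand molecule is a nitrile oxide with a chlorine on C8, which is triply bonded to N4; N4 carries a formal positive charge and O9, bonded to it, a formal negative charge. The right-hand molecule is a thioketone: C1 bears a methyl and an ethyl group and is double-bonded to S6. The product is drawn with no formal charges, as a ring of five atoms in the sequence C1, O9, N4, C8, S6. With four different groups on it, C1 is a stereocentre in the product, drawn in one configuration.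

Both levels are run on one set of geometries, from B3LYP-D3(BJ)/def2-SVP; each reaction energy is taken between the separate, relaxed molecules of the two sides; all energies are electronic energies in the gas phase. This step's reaction energy reads -54.5 kcal/mol at M06-2X/def2-TZVP and -58.0 kcal/mol at ωB97M-V/def2-TZVP: a shift of -3.5 kcal/mol. Over 71 counted steps of this class, the shift has a median of -3.2 kcal/mol, eight of ten from -4.5 kcal/mol to -2.2 kcal/mol; among those counted, this step lies inside that span. Given a further step of the class, the estimate of the reaction energy at ωB97M-V/def2-TZVP is the value at M06-2X/def2-TZVP less 3.2 kcal/mol, allowing 1.3 kcal/mol (how far the span above reaches from its median); the margin is on the shift between the two levels alone, not on how accurate either level is. Applied to this step, the rule turns -54.5 kcal/mol into -57.7 kcal/mol (less 3.2 kcal/mol); at ωB97M-V/def2-TZVP the calculation gives -58.0 kcal/mol, 0.3 kcal/mol away, inside the margin.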